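At the reactant end of the path, before any bond has started to change, the molecule is a benzene ring that carries two neighbouring substituents, a chlorine atom and an isocyano group. The step as drawn is `Clc1cccc[c:2]1[N+:5]#[C-:6]>>Clc1cccc[c:2]1[C:6]#[N:5]`. The step drawn here, read from left to right, is a rearrangement of an isocyanide to a nitrile.

The left-hand structure can be read atom by atom. The benzene ring has six carbon atoms and four hydrogen atoms. C2 is the ring carbon that bears the isocyano group, and the ring is attached to that group through N5. Beyond N5 stands the end atom C6, joined to N5 by a triple bond. The structure places a formal positive charge on N5 and a formal negative charge on C6. C6 has N5 as its one bonded neighbour, and N5 has C2 and C6 as its two.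

The right-hand structure holds the same atoms in a different connection. C2 bears C6, C6 is joined to N5 by a triple bond, and N5 is the end atom of a cyano group. Neither N5 nor C6 carries a formal charge in this structure.

Setting the two structures side by side gives the changes in the step. One bond forms and one bond breaks: C2-C6 forms, and C2-N5 breaks. A triple bond between N5 and C6 is drawn on both sides, so these two atoms remain joined at both ends of the path. What differs between the structures is which of the two atoms is attached to the ring at C2: nitrogen on the left, carbon on the right.

The surroundings of the reacting atoms are the same on both sides. One ring neighbour of C2 bears the chlorine atom, and the other ring neighbour bears a hydrogen atom. The chlorine atom thus stands on the carbon next to C2, and it is attached to neither N5 nor C6. The remaining ring carbons each bear one hydrogen atom. N5 and C6 carry no substituent of their own, and the one group beside the reacting atoms is the chlorine atom on the adjacent ring carbon.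

Counted from the minimum at the reactant end of the path, the energies are electronic, at B3LYP-D3(BJ)/def2-SVP in the gas phase; how far a bond has come is measured by the share made of its change in Wiberg bond order from end to end of the path. The barrier comes to 41.9 kcal/mol, the reaction energy to -19.6 kcal/mol. The saddle point has C2-C6 at 1.62 Å (bond order 0.70) and C2-N5 at 1.77 Å (bond order 0.46). On the mean the two forming and breaking bonds have come 61% of their way at the saddle point; the 195 steps of its class computed alike show a median of 61%, eight of ten between 53% and 62%: this step lies at that median. Its class beside two others computed alike, in the order of their median reaction energies; each gives that median and the median of how far the bonds have come at the saddle points: a 1,3-dipolar cycloaddition of a nitrile ylide to an alkyne, 46 steps: -91.5 kcal/mol, 16%; this step's class, 195 steps: -19.3 kcal/mol, 61%; a loss of dihydrogen from a cyclohexa-1,4-diene to an arene, 45 steps: -3.4 kcal/mol, 47%. Within 8 points of the median of this step's class: there lie eight of ten or more of its steps, and so much a next step of the class has to allow for.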